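The question: for the step `C(c1cnccc1)(c1ccccc1OC[CH:8]=[CH2:3])=O.c1(ccc(cc1)[C:5]#[N+:1][O-:2])F>>n1cc(ccc1)C(c1c(OC[C@H:8]2[CH2:3][C:5](=[N:1][O:2]2)c2ccc(cc2)F)cccc1)=O`, which bonds change at the saddle point, how far has each changed there, and how high does the barrier lie?

In the substrate, C3 is the terminal methylene carbon of the alkene and C8 is its internal carbon. C8 bears one hydrogen and a methylene group, and that methylene is joined through an ether oxygen to a benzene ring. The neighbouring position of this ring carries a ketone, whose other side is a pyridine ring. In the fluorophenyl nitrile oxide, C5 carries the fluorophenyl ring and is triple-bonded to N1, which has a formal positive charge. O2, bonded to N1, has a formal negative charge.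

As drawn, the step is a cycloaddition of a nitrile oxide to a terminal alkene.

In the product, C3-C5 and C8-O2 are new bonds, C3-C8 turns into a single bond, and C5-N1 is drawn as a double bond. A five-membered ring closes in the product, with one ring oxygen and one ring nitrogen.

How far apart are the atoms of each new bond at the transition state? How much bond has formed there, and what has become of C3-C8, C5-N1 and N1-O2? Which partner gives up charge? How high is the barrier, and where does the step finish? Both geometries and energies were computed with a neural network potential, OrbMol v2. The potential imitates ωB97M-V/def2-TZVPD. A small network trained on related steps at the potential's target DFT level corrected geometries and energies alike.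

The saddle point shows 2.15 Å for C3-C5 and 2.27 Å for C8-O2 in the transition structure. Set beside this, the product structure has C3-C5 of length 1.51 Å at the product end and C8-O2 at 1.44 Å in the path's last minimum.

Here, GFN2-xTB provided the Wiberg bond orders and the charges. The forming bonds show a C3-C5 bond order of 0.27 at the saddle and a C8-O2 bond order of 0.19. Beside these stand a C3-C8 bond order of 1.68, a C5-N1 bond order of 2.06 and an N1-O2 bond order of 1.37.

As for the charge, the substrate has given up electron density at the saddle point, and the fluorophenyl nitrile oxide has taken up electron density at the transition state.

For the energies, counting starts at the partners' complex, with gas-phase electronic energy.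

The computation yields an 18.8 kcal/mol barrier. For the energy balance of the whole step, the optimised structures yield a -42.4 kcal/mol reaction energy between the minima at either end. The start is one located arrangement of the partners, in one conformer, which need not be the lowest.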